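The question: how does the step `CC[N+:7](=[CH2:2])[O-:4].COC[N:8]=[CH2:3]>>CC[N:7]1[CH2:2][CH2:3][N:8](COC)[O:4]1` run from the two partners to the ring, and how high is its barrier?

Start with the groups on the reacting atoms. The first partner, `[CH2:2]=[N+:7]([O-:4])CC`, carries an ethyl group on N7, which bears a formal positive charge. N7 is double-bonded to the methylene carbon C2 and single-bonded to O4, and O4 bears a formal negative charge. The second partner, `[CH2:3]=[N:8]COC`, has a methoxymethyl group on N8, and N8 is double-bonded to the methylene carbon C3. Neither C2 nor C3 carries any group besides its two hydrogens.

The step drawn here, read from left to right, is a 1,3-dipolar cycloaddition of a nitrone to an imine. This way round is one of two ways in which these two partners could add; calculation alone does not settle which way such partners take in an experiment.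

Reading the two sides of the drawing against each other, two bonds form: C2-C3 and O4-N8. C2-N7 drops to a single bond, and C3-N8 drops to a single bond. The formal charges on N7 and O4 are gone on the right-hand side. The product as drawn has a five-membered ring of two nitrogens, one oxygen and two carbons, and the ethyl and methoxymethyl groups stay on the ring nitrogens. Each methylene carbon remains bonded to its own nitrogen, and the oxygen is bonded to both nitrogens. The transition state on this path is exo.

Throughout, energies are given in electronic energy at B3LYP-D3(BJ)/def2-SVP in the gas phase and a barrier is counted from the complex of the two partners, unless something else is named. In addition, the bond orders are of Wiberg's kind, in the IAO basis.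

The atoms to watch along the path are the pair C2 and C3 and the pair O4 and N8. How far apart do these two pairs stand along the path? In the calculation, 23% into the stretch of the path in which the bonds change, the electronic energy at B3LYP-D3(BJ)/def2-SVP in the gas phase stands at 11.7 kcal/mol above the complex of the two partners; C2-C3 is 2.35 Å long (bond order 0.14), O4-N8 is 2.42 Å long (0.09).

Where does the transition state lie? The transition state comes at 53% of the stretch of the path in which the bonds change. How far have the new bonds come at that saddle point? The two forming bonds have made 47% of their change in bond order at the transition state, on average: by that measure (under 40% early, over 60% late) it is central; where it lies on the way, in per cent of the stretch, is another measure. Along the path the bonds change in one stage.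

How high is the saddle point above the complex of the two partners? The calculation gives a barrier that comes to 21.1 kcal/mol above the complex of the two partners, in electronic energy at B3LYP-D3(BJ)/def2-SVP in the gas phase. Beside it stands a barrier that comes to 24.9 kcal/mol above the complex of the two partners, in electronic energy at ωB97M-V/def2-TZVP//B3LYP-D3(BJ)/def2-SVP in the gas phase.

What do C2-C3 and O4-N8 look like on the far side of the saddle point? On the computed path, 100% into the stretch of the path in which the bonds change, the electronic energy at B3LYP-D3(BJ)/def2-SVP in the gas phase stands at 12.1 kcal/mol above the complex of the two partners; C2-C3 is 1.56 Å long (bond order 0.95), O4-N8 is 1.64 Å long (0.79). The path goes on beyond the point at 100% of that stretch: the energy there is still 4.6 kcal/mol above the minimum at the product end of the path. The step comes with a 7.5 kcal/mol reaction energy between the minima at the two ends of the path, in electronic energy at B3LYP-D3(BJ)/def2-SVP in the gas phase.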